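`C[C:2]1(C)[N:7]=[N:3][C:9](CC(F)(F)F)(CC(F)(F)F)[S:8]1`

On the left of this reaction, two methyl groups sit on C2 and two trifluoroethyl groups sit on C9: `C[C:2]1(C)[N:7]=[N:3][C:9](CC(F)(F)F)(CC(F)(F)F)[S:8]1>>C[C:2](C)=[S+:8][C-:9](CC(F)(F)F)CC(F)(F)F.[N:7]#[N:3]`. The step drawn here, read from left to right, is a loss of dinitrogen from a 2,5-dihydro-1,3,4-thiadiazole to a reactive thiocarbonyl ylide, which goes on to a thiirane in the Barton-Kellogg olefination. The starting material `C[C:2]1(C)[N:7]=[N:3][C:9](CC(F)(F)F)(CC(F)(F)F)[S:8]1` is a five-membered ring made up of C2, N7, N3, C9 and S8. Neither ring carbon bears a hydrogen: C2 is bonded to N7, S8 and its two methyl carbons, and C9 is bonded to N3, S8 and the two methylene carbons of its trifluoroethyl groups. Each of those methylene carbons is attached in turn to a trifluoromethyl group, so the fluorines stand on the carbon next to the methylene and none sits on C9 itself. N7 and N3 are joined by a double bond and carry no substituent, and S8 links the two ring carbons with no formal charge on it. Two bonds break in this step: C2-N7 and N3-C9. N7 and N3 end up as the separate molecule `[N:7]#[N:3]`, in which N7-N3 rises to a triple bond. In the other product `C[C:2](C)=[S+:8][C-:9](CC(F)(F)F)CC(F)(F)F`, the ring is gone, C2-S8 rises to a double bond, S8 bears a formal positive charge and C9 a formal negative charge. The two barriers are taken from the reactant at its lowest located minimum; one level serves throughout, B3LYP-D3(BJ)/def2-SVP, for geometries and harmonic frequencies too; free energies are for an ideal gas at 1 atm, 298.15 K; in this class one molecule passes through the saddle point. The Gibbs free energy of activation is the electronic barrier plus the changes in zero-point energy and thermal enthalpy, plus the entropy term, which is minus the temperature times the change in entropy. This step shows 27.9 kcal/mol as electronic barrier and 25.3 kcal/mol in free energy, hence a correction of -2.6 kcal/mol. -0.7 kcal/mol is the entropy term by itself: translation and nearly all rotation of the single molecule carry through to the saddle point unchanged. -2.4 kcal/mol is the median correction over 36 of the class's steps, and -3.5 kcal/mol to -1.8 kcal/mol holds four in five of them; the step told here lies inside that range. Once 2.4 kcal/mol was taken off, the electronic barrier came within the margin, 1.1 kcal/mol, of the barrier in free energy in at least four of five counted steps; estimate a further step likewise. Applied here the rule yields 25.5 kcal/mol, the calculation 25.3 kcal/mol; that leaves 0.2 kcal/mol, which is inside the margin.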